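Student: In `C=NC#CN`, how does the chain close up to give `[NH2+]=[C-]C1=NC1`, and where along the way does the energy peak?

Start with the bonds, taken from the labelled drawing `[C:3](#[C:8][NH2:4])[N:7]=[CH2:2]>>[C:3]1([C-:8]=[NH2+:4])=[N:7][CH2:2]1`. One bond has to be made: C2-C3 forms, joining the methylene carbon C2 to the alkyne carbon C3. No bond of the chain is broken outright. N7 already sits between C2 and C3, so the new bond closes a ring of three atoms, C2, N7 and C3. The other changes are shifts of bond order around that ring and along the side chain. C2-N7 drops to a single bond, and N7-C3 rises to a double bond. Outside the ring, C3-C8 drops to a single bond, and N4-C8 rises to a double bond. In the product as drawn, C8 carries a formal negative charge and N4 a formal positive one, while the reactant is drawn with no formal charges at all.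

That leaves several things the drawings cannot tell us. How long is C2-C3 at the start of the stretch in which the bonds change, and what does the molecule cost in energy there? Where on that stretch does the transition state lie? How high is the top?

Two conventions are needed. For the energies, the level is B3LYP-D3(BJ)/def2-SVP in the gas phase and the energies are given in electronic energy, unless something else is named; a barrier is counted from the minimum at the reactant end of the path. For the bonding, by bond order is meant the Wiberg bond order in the IAO basis, by charge the IAO charge.

Now walk the path from the reactant end, keeping your eye on the gap between C2 and C3. According to the calculation, 2% into the stretch of the path in which the bonds change, the electronic energy at B3LYP-D3(BJ)/def2-SVP in the gas phase stands at 28.4 kcal/mol above the minimum at the reactant end of the path; C2-C3 is 2.02 Å long (bond order 0.09).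

The next thing to look for is the place where the new bond is in the middle of its change. On this path, C2-C3 reaches half of its change at 46% of the stretch of the path in which the bonds change. Where is the saddle point relative to that? The computed answer is that the transition state lies at 48% of that stretch, and judged by how far the bond changes have come, the transition state is central. As for the overall course, the path runs in one stage.

Now the height of the top. The path's own profile gives a barrier in electronic energy above the minimum at the reactant end of the path at B3LYP-D3(BJ)/def2-SVP in the gas phase that comes to 47.5 kcal/mol. A second energy evaluation on the same geometries yields a barrier in electronic energy above the minimum at the reactant end of the path at ωB97M-V/def2-TZVP//B3LYP-D3(BJ)/def2-SVP in the gas phase that comes to 46.1 kcal/mol.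

Finally, go past the top toward the product and look once again at the same pair of carbons, now as two members of the three-membered ring. In the calculation, 75% into the stretch of the path in which the bonds change, the electronic energy at B3LYP-D3(BJ)/def2-SVP in the gas phase stands at 41.0 kcal/mol above the minimum at the reactant end of the path; C2-C3 is 1.62 Å long (bond order 0.77).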